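Which bonds change in this step, between which named atoms, and what stands at the reacting atoms? As drawn in `C[C:5]([CH3:6])=[CH:4][C-:7](C)[N+:9]#[C:2]C1OCCO1>>C[C:5](=[CH2:6])/[CH:4]=[C:7](C)\[N:9]=[CH:2]\C1OCCO1`, C6 is a methyl carbon on C5, and C5 also bears a second methyl group and a double bond to C4. C4 bears one hydrogen and is joined to C7, which bears a methyl group and the formal negative charge. C7 is bonded to N9, which carries the formal positive charge and a triple bond to C2. C2 bears a dioxolane ring, attached through the ring carbon between the two oxygens.

The step drawn here, read from left to right, is a [1,6] shift of hydrogen from a methyl group, cis to the dipole on the far carbon of the vinyl group, to the nitrile carbon of a C-vinyl nitrile ylide, giving a 2-azatriene.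

The H6-C6 bond breaks and the H6-C2 bond forms. C6-C5 rises to a double bond, C5-C4 drops to a single bond, and C4-C7 rises to a double bond. The product `[CH2:6]=[C:5](C)/[CH:4]=[C:7](C)\[N:9]=[CH:2]\C1OCCO1` carries no formal charges: C6 is now a methylene end, and C2 bears the former H6 and a double bond to N9.

Counted from the reactant at its lowest located minimum: electronic energies, gas phase, geometries from B3LYP-D3(BJ)/def2-SVP throughout. This step's barrier reads 15.7 kcal/mol at B3LYP/def2-SVP and 12.3 kcal/mol at B3LYP-D3(BJ)/def2-SVP, a move by -3.4 kcal/mol. Computed alike, 166 steps of its class show a median move of -1.9 kcal/mol; the middle eight tenths reach from -3.2 kcal/mol to -0.7 kcal/mol: this step lies under the lower end of that span. For a next step computed alike expect the barrier at B3LYP-D3(BJ)/def2-SVP within 1.3 kcal/mol of its barrier at B3LYP/def2-SVP plus the class's median: it held in eight of ten or more of these steps. The bare distance between this step's two barriers is 3.4 kcal/mol; the sum comes to 13.8 kcal/mol with the median, 1.5 kcal/mol away: outside the allowance. None of the 166 steps counted is this step.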